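Groups first, in `COc1c(OC[CH:8]=[CH2:1])[c:5]c(cc1)C1N(O)C(C)(C)C(C)(N=1)C>>C1(C)(C)C(C)(C)N(C(=N1)c1[c:5]2c(c(cc1)OC)OC[CH:8][CH2:1]2)O`. C5 is an aryl ring carbon with no hydrogen on it, and it carries the open valence. One neighbour of C5 bears the allyloxy group, in which C8 is the inner alkene carbon and C1 the terminal methylene. The other neighbour of C5 bears the heterocycle. That heterocycle is a five-membered ring with a carbon-nitrogen double bond, a hydroxyl group on its second nitrogen and four methyl groups on its two saturated carbons. A methoxy group sits on the aryl ring, next to the carbon that holds the allyloxy oxygen.

As drawn, the step is a closure of a six-membered ring by an aryl radical at an allyl group. Bond bookkeeping: C1-C5 forms, and C1-C8 becomes single. The new ring runs through C5, the aryl carbon bearing oxygen, the oxygen, the methylene, C8 and C1. In the product, the open valence sits on C8.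

Open questions for the transition state: how long is C1-C5 there, and how long is C1-C8? The optimised transition state has a C1-C5 length of 2.33 Å at the saddle point, against C1-C5 at 1.51 Å at the path's product end. For the alkene bond, the calculation finds a C1-C8 separation of 1.32 Å at the path's reactant end, C1-C8 at 1.34 Å in the transition structure and C1-C8 at 1.49 Å in the path's last minimum.

Next: what is the barrier, and where does the step finish? For the energies, gas-phase free energy (Grimme's treatment of low modes, at 298 K and 1 atm) is meant, measured from the minimum at the start of the path. Both energies and geometries were taken from the neural network potential OrbMol v2. Computed, this ring closure has an 8.7 kcal/mol barrier. For the whole step, the calculation shows a reaction energy of -33.8 kcal/mol, between the path's two minima. The path was traced from a single initial conformer. The potential was trained to match ωB97M-V in def2-TZVPD.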